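`N#Cc1cccc([C:7]#[N+:8][O-:5])c1.C[C:4]#[CH:2]>>C[c:4]1[o:5][n:8][c:7](-c2cccc(C#N)c2)[cH:2]1`

`N#Cc1cccc([C:7]#[N+:8][O-:5])c1.CO[C:4]#[CH:2]>>CO[c:4]1[o:5][n:8][c:7](-c2cccc(C#N)c2)[cH:2]1`

The two reactions drawn here belong to one class: read from left to right, each is a 1,3-dipolar cycloaddition of a nitrile oxide to an alkyne.

What stays the same in the methyl member and the methoxy member is the nitrile oxide. It is a benzene ring with two substituents in a meta relationship: a cyano group, and the chain C7, N8, O5, in which C7 is triply bonded to N8, N8 bears the formal positive charge and O5 the formal negative charge. Its partner in each reaction is a terminal alkyne, propyne in the methyl member and methoxyacetylene in the methoxy member. In both alkynes, C2 bears a hydrogen and is triply bonded to C4. The same two bonds form in both reactions: C7-C2, between the dipole's carbon and the alkyne's terminal carbon, and O5-C4, between the dipole's oxygen and the substituted alkyne carbon. No pair of atoms bonded in the reactants is separated in the product; C7-N8 and C2-C4, both triple as drawn in the reactants, stand in the product as ring bonds. The one group that is changed is the substituent on C4, methyl in one member and methoxy, attached through its oxygen, in the other. It therefore sits directly on a reacting atom, one that takes a new bond. Each product is an isoxazole, a five-membered ring of C7, N8, O5, C4 and C2, with the cyanophenyl ring on C7 and a hydrogen on C2.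

The kind of energy and the level stay the same throughout: electronic energy, at B3LYP-D3(BJ)/def2-SVP; both media use one set of geometries, optimised in the gas phase; a gap is called only where it is larger than 1.0 kcal/mol; the zero of both barriers is the separated molecules.

The methyl member's barrier stands at 10.0 kcal/mol and the methoxy member's at 7.5 kcal/mol in the gas phase: the methoxy member has the lower barrier, by 2.5 kcal/mol.

In a conductor-like polarizable continuum model of toluene one finds a barrier of 11.3 kcal/mol for the methyl member and of 9.0 kcal/mol for the methoxy member, a gap of 2.3 kcal/mol with the methoxy member as the lower.

Between the gas phase and the conductor-like model of toluene the two barriers move by +1.3 kcal/mol (the methyl member) and +1.5 kcal/mol (the methoxy member); taken as the methoxy member's barrier less the methyl member's, the gap is -2.5 kcal/mol in the gas phase and -2.3 kcal/mol in the conductor-like model of toluene, a move of 0.2 kcal/mol.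

Over 182 counted pairs, made of 139 reactions of this class, the median size of a barrier's move is 1.1 kcal/mol, that of a gap's move 0.2 kcal/mol; 0.5 kcal/mol or less is the move of eight gaps in ten; the order that is called in the gas phase, in 99 pairs, stands in the conductor-like model of toluene in 92, is turned round in none and is too close to call in 7; this pair is one of those counted.

Turning to a further pair of the class, the estimate of the gap in the conductor-like model of toluene is the gap in the gas phase, to within 0.5 kcal/mol in eight cases of ten; a barrier by itself moves by 1.1 kcal/mol in the median, at least twice as far as a gap (0.2 kcal/mol); these numbers are on the change of medium alone, not on how true the continuum model is.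

This pair's own move of the gap, 0.2 kcal/mol, lies within the 0.5 kcal/mol that covers eight cases of ten; the methoxy member has the lower barrier in the gas phase and in the conductor-like model of toluene alike: the order holds.

How often such an estimate holds was counted on some computed cases of the class; for further cases it may hold less often.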